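Groups around the reacting atoms, as drawn in `Clc1ccc(/[N:2]=[CH:4]/[CH:6]=[N+:1]=[N-:8])cc1>>Clc1ccc(-[n:2]2[n:8][n:1][cH:6][cH:4]2)cc1`: a para-chlorophenyl ring on N2, one hydrogen each on C4 and C6, and the diazo unit on C6, with N1 as its inner nitrogen and N8 as its terminal one. The step drawn here, read from left to right, is a ring closure of an alpha-diazoimine to a 1,2,3-triazole. The reactant is an open chain of five atoms, N2, C4, C6, N1, N8, with the imine nitrogen N2 at one end and the diazo terminus N8 at the other. N1 carries a formal positive charge and N8 a formal negative one. Those two ends join: N2-N8 forms. N2-C4 drops to a single bond, C4-C6 rises to a double bond, and the carbon-nitrogen link from C6 to N1 becomes a single bond too. What is new in the product is a neutral five-membered ring closed by N2-N8, in which N2 bears the chlorophenyl ring and has two ring neighbours, and N1 and N8 have lost their formal charges. The geometries come from B3LYP-D3(BJ)/def2-SVP; the barriers, electronic energies in the gas phase, count from the reactant at its lowest located minimum. 8.3 kcal/mol at B3LYP/def2-SVP, 7.5 kcal/mol at B3LYP-D3(BJ)/def2-SVP: this step's barrier moves by -0.8 kcal/mol between the two. In its class, 80 steps computed alike, the same change comes to -0.6 kcal/mol in the median and to between -1.1 kcal/mol and +0.1 kcal/mol in eight of ten: this step lies inside that span. A median move of -0.6 kcal/mol is less than the scatter around it: the allowance counts for more than the median; for a next step computed alike expect the barrier at B3LYP-D3(BJ)/def2-SVP within 0.7 kcal/mol of its barrier at B3LYP/def2-SVP plus the class's median: in the class itself that held for eight of ten or more of the steps. Taken as it is, this step's barrier at B3LYP/def2-SVP misses the one at B3LYP-D3(BJ)/def2-SVP by 0.8 kcal/mol; the class's median added gives a sum of 7.7 kcal/mol, 0.2 kcal/mol away: within the allowance. This step is itself among the 80 steps counted.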